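`CC(c1nc(-c2n[nH]c3c2c(ncc3)[NH:4][CH:5]2[CH2:3][CH2:1][O:2][CH2:6][CH2:7]2)n[nH]1)C`

The part that moves is the saturated six-membered ring C3-C1-O2-C6-C7-C5, with O2 as its only ring atom that is not carbon and N4 hanging from C5. Here is the whole molecule: `CC(c1nc(-c2n[nH]c3c2c(ncc3)[NH:4][CH:5]2[CH2:3][CH2:1][O:2][CH2:6][CH2:7]2)n[nH]1)C`. The motion is a tetrahydropyran ring moving out of its chair. C3 and C7 flank C5, while C1 and C6 flank O2, and every other ring position carries only hydrogen. N4 keeps one hydrogen of its own and ties the ring to a fused pair of aromatic rings, a pyrazole sharing an edge with a pyridine. Its attachment point is the pyridine carbon beside the pyridine nitrogen. The next carbon along is a fusion atom, and from there the pyrazole carbon holds a triazole bearing an isopropyl group. That whole aromatic arm reaches the moving ring through N4 alone. Geometries and energies were obtained with OrbMol v2, which is a neural network potential. The drawing leaves several things open, dear colleague. Which way does N4 point from C5 at the start? Is a chair carrying its group axially the lower of the two chairs? What shape does the ring reach, how deep is its pucker along the way, and what does the trip cost? N4 on C5 is axial in the starting chair. A chair with an axial group need not be the lower of the ring's two chairs. The ring starts as a chair and finishes as a twist-boat. The potential was built to copy ωB97M-V in def2-TZVPD. In the chair the total pucker of the ring is 0.56 Å, at the transition state 0.58 Å, in the twist-boat 0.77 Å. Gas-phase electronic energy is meant, counted from the starting form. The path crosses a saddle point 9.5 kcal/mol above the start. One starting conformer stands behind the barrier. The step ends 4.0 kcal/mol above its start. The twist-boat faces 5.5 kcal/mol for the reverse step. This is the first leg of a ring inversion; the way on to the other chair was not computed.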